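The bonds at stake carry their labels in the drawn reaction, `CC(=O)OC[C@H:2](C(C)C)[C:8](=O)[CH:1]=[N+:9]=[N-:7]>>CC(=O)OC[C@H:2](C(C)C)[CH:1]=[C:8]=O.[N:9]#[N:7]`: C2-C1 forms, C2-C8 breaks and C1-N9 breaks. C2 bears a hydrogen, an isopropyl group and a methylene group that holds the acetate ester, and in the reactant it is bonded to C8, the carbonyl carbon. C1 stands between C8 and the nitrogen pair N9 and N7. In the product C2 is bonded to C1, C8 keeps its oxygen, and N9 and N7 have left as a molecule of nitrogen. C8-C1 rises to a double bond, and N9-N7 to a triple bond. As drawn, from left to right, this step is a Wolff rearrangement. One saddle point lies between the two ends of this step. How high is it, and from which starting point is it counted? And how far does its height move when the geometries stay and the level of theory changes? The level is ωB97M-V/def2-TZVP//B3LYP-D3(BJ)/def2-SVP in the gas phase and the energies are given in electronic energy, unless something else is named; a barrier is counted from the reactant at its lowest located minimum. The saddle point of the step carries a barrier of 32.6 kcal/mol in electronic energy above the reactant at its lowest located minimum at ωB97M-V/def2-TZVP//B3LYP-D3(BJ)/def2-SVP in the gas phase. The path itself has a minimum at its reactant end, and this minimum is a starting point of its own. Counted from it, the same saddle point carries a barrier of 33.0 kcal/mol in electronic energy above the minimum at the reactant end of the path at ωB97M-V/def2-TZVP//B3LYP-D3(BJ)/def2-SVP in the gas phase. Next comes the level of theory. Keeping the structures of the saddle point and of the minima on both sides as B3LYP-D3(BJ)/def2-SVP gave them, the barrier in electronic energy above the reactant at its lowest located minimum in the gas phase is 43.3 kcal/mol at B3LYP-D3(BJ)/def2-SVP, 40.0 kcal/mol at B3LYP/6-31G(d), 47.9 kcal/mol at PBE0-D3(BJ)/def2-SVP, 37.6 kcal/mol at ωB97X-D/def2-TZVP and 32.6 kcal/mol at ωB97M-V/def2-TZVP. Each of these levels can also be set against the level that produced the geometries, which is the reference of the shifts. In electronic energy in the gas phase, the change from B3LYP-D3(BJ)/def2-SVP to B3LYP/6-31G(d)//B3LYP-D3(BJ)/def2-SVP lowers the barrier, counted from the reactant at its lowest located minimum, by 3.3 kcal/mol. For the second comparison, in electronic energy in the gas phase, the change from B3LYP-D3(BJ)/def2-SVP to PBE0-D3(BJ)/def2-SVP//B3LYP-D3(BJ)/def2-SVP raises the barrier, counted from the reactant at its lowest located minimum, by 4.5 kcal/mol. For the third, in electronic energy in the gas phase, the change from B3LYP-D3(BJ)/def2-SVP to ωB97X-D/def2-TZVP//B3LYP-D3(BJ)/def2-SVP lowers the barrier, counted from the reactant at its lowest located minimum, by 5.8 kcal/mol. Where does the step lead, once nitrogen has left? The path ends with a reaction energy of -22.1 kcal/mol in electronic energy between the minima at the two ends of the path at B3LYP-D3(BJ)/def2-SVP in the gas phase. The step has a reaction energy of -32.8 kcal/mol in electronic energy between the minima at the two ends of the path at ωB97M-V/def2-TZVP//B3LYP-D3(BJ)/def2-SVP in the gas phase.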